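`CC(C)Sc1sc([C:2](C)=[O:6])c(-c2ccc(Cl)cc2)c1C#N.[RuH:3]<-1<-2<-3<-4<-56(<-[NH2:1]CC[N]6S(=O)(=O)C)<-[cH]6[c]5(C)[cH]4[c]1(C)[cH]2[c]63C`

Start with what sits next to Ru3: the hydride H3 on the metal and the amine N1, which is bonded to Ru3 and carries the proton H1. The partner is a ketone whose C2 hangs on a thiophene that also bears a nitrile, a chlorophenyl group and an isopropyl sulfide: `CC(C)Sc1sc([C:2](C)=[O:6])c(-c2ccc(Cl)cc2)c1C#N.[RuH:3]<-1<-2<-3<-4<-56(<-[NH2:1]CC[N]6S(=O)(=O)C)<-[cH]6[c]5(C)[cH]4[c]1(C)[cH]2[c]63C>>CC(C)Sc1sc([C@@H:2](C)[OH:6])c(-c2ccc(Cl)cc2)c1C#N.[Ru:3]<-1<-2<-3<-4<-56(<-[c]7(C)[cH]1[c]2(C)[cH]3[c]5([cH]74)C)[N](S(=O)(=O)C)CC[NH:1]6`

The ligands of Ru3 at the start include mesitylene and a mesylated ethylenediamine. The step is the reduction of a carbonyl group by a ruthenium hydride and the amine bound beside it. As the drawing has it, C2-H3 and O6-H1 form while Ru3-H3 and N1-H1 break. Both geometries and energies were taken from OrbMol v2, a neural network potential. The two molecules form one complex at the start and at the end. The aromatic ring on C2 faces the ring ligand of Ru3, and the opposite arrangement was not computed.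

The forecaster had the structures, the type of step, the method and a remark on the start, but no number. The forecaster judged the metal electron-rich, as the methylated ring gave it density and the sulfonyl-bearing nitrogen took only part of that back. It reasoned that attachment to the metal made the proton on N1 acidic, and it pictured the start as a hydrogen-bonded pair with H1 already reaching toward O6, which lowered the barrier counted from that minimum. It regarded the ketone as a good hydride acceptor, activated by the electron-poor thiophene with its nitrile, while it expected the chlorophenyl neighbour to twist the acyl group and hinder approach, and it granted the contact between the aryl group and the ring ligand only a modest attraction. It settled on a small barrier, reasoning that the concerted proton shift eased the charge separation. It expected an asynchronous transfer, with the hydride moving first, the proton following late, and H3 leaving the metal only modestly while still far from C2. For the overall energy it weighed the new carbon-hydrogen and oxygen-hydrogen bonds against a metal left unsaturated, counted amido donation and a hydrogen bond from the alcohol to the amido nitrogen as compensation, and let the activated ketone tip the step slightly downhill.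

Now the calculation, beginning with the hydride. C2-H3 is 1.22 Å in the transition state, and the guess of 1.52 Å for C2-H3 at the saddle turned out 0.30 Å too long. Ru3-H3 reads 1.95 Å in the transition structure, and for Ru3-H3 at the transition state the guess came to 1.72 Å, 0.23 Å too short. Next comes the proton. N1-H1 is 1.10 Å in the transition state, and O6-H1 is 1.48 Å in the transition structure. At the transition state the hydride lies nearer to carbon than to the metal but still bridges both, and the proton is on the move. O6-C2 is 1.33 Å in the transition structure, and Ru3-N1 is 2.09 Å at the saddle point. At the saddle point the angle N1-H1-O6 comes to 159°, and the angle Ru3-H3-C2 is 145° at the saddle. Bond lengths at the start and the end are left out, as too few were checked. A stop on the way, at an ion pair in which only the hydride has moved, is not ruled out by this method, and it would mean a second saddle point.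

Then the energies. OrbMol v2 was fitted to ωB97M-V/def2-TZVPD; a small network trained at that level on like steps corrected its electronic energies. The electronic energies contain no zero-point energy, while a hydrogen moves in this step. Numbers mean gas-phase electronic energy, counted from the starting minimum. The path over the saddle point has an activation barrier of 16.4 kcal/mol. The start is one located arrangement of the partners, in one conformer, which need not be the lowest. On the barrier the forecaster offered 8.0 kcal/mol, which is 8.4 kcal/mol too low. The second minimum sits 3.3 kcal/mol above the first, and the guess for the end minus the start, -1.5 kcal/mol, turned out 4.8 kcal/mol too low. The profile closes with a return barrier of 13.1 kcal/mol.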